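What barrier does the step `CC(=O)C1(C(C)=O)C[CH:3]([S@@:8](C)=[O:5])[CH2:6]1>>CC(=O)C1(C(C)=O)C[CH:3]=[CH:6]1.C[S:8][OH:5]` have, and what does its transition state look like?

On seeing the structures, the forecaster pictured the sulfinyl oxygen O5 reaching the hydrogen H6 on the adjacent ring carbon C6. It reasoned that the hydrogen would pass to oxygen, and that the carbon-sulfur bond would let go as the carbon-carbon double bond formed. The forecaster judged that the ring could bring H6 close to O5 at low torsional cost. It thought that the two acetyl groups on the quaternary carbon would give only modest inductive help at C6, and that the methyl group on sulfur would stay innocent. The forecaster assumed that the release of entropy would do little for the barrier, since the transition state should be tight. From all this it expected a barrier near the low end of what a simple secondary alkyl sulfoxide would show.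

The forecaster argued that a large sulfur atom would hold a long, soft bond to carbon, and that C3-S8 should stretch only moderately. It expected the hydrogen transfer to be further on, with H6-O5 roughly midway between a full bond and a loose contact. The forecaster concluded that the transition state as a whole would sit in the middle between reactant and products.

As drawn, from left to right, this step is a sulfoxide syn elimination.

The ring as drawn has four atoms: the quaternary carbon, a methylene carbon, C3 and C6. C3 bears the sulfinyl group and C6 bears H6. In the drawing, H6-O5 forms, H6-C6 breaks, C3-S8 breaks, S8-O5 drops to a single bond, and C6-C3 rises to a double bond. The small product keeps S8, O5 and H6, with the methyl group still on sulfur.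

How high is the climb for this step? Unless the sentence names something else, read every energy as free energy (low modes after Grimme, 1 atm) at PBE0-D3(BJ)/def2-TZVP on geometries from B3LYP-D3(BJ)/def2-SVP in the gas phase and every barrier as measured from the minimum at the reactant end of the path. For this step the calculation gives a 32.9 kcal/mol barrier above the minimum at the reactant end of the path, in free energy (low modes after Grimme, 1 atm) at PBE0-D3(BJ)/def2-TZVP//B3LYP-D3(BJ)/def2-SVP in the gas phase. The blind forecast of 30.0 kcal/mol for the barrier in free energy (low modes after Grimme, 1 atm) above the minimum at the reactant end of the path at PBE0-D3(BJ)/def2-TZVP//B3LYP-D3(BJ)/def2-SVP in the gas phase turned out 2.9 kcal/mol too low. The step as a whole carries a 22.4 kcal/mol reaction energy between the minima at the two ends of the path, in free energy (low modes after Grimme, 1 atm) at PBE0-D3(BJ)/def2-TZVP//B3LYP-D3(BJ)/def2-SVP in the gas phase.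

Now the geometry, starting with the bond to sulfur. The path opens with C3-S8 at 1.85 Å at the reactant end of the path and goes on to C3-S8 at 2.43 Å at the transition state. The forecast of 2.25 Å for C3-S8 turned out 0.18 Å too short.

The transfer to oxygen ends with H6-O5 at 0.97 Å at the product end of the path, and the calculation sets beside it H6-O5 at 1.22 Å at the transition state. The forecast of 1.35 Å for H6-O5 turned out 0.13 Å too long. On the carbon side of the transfer, the optimised structures pair H6-C6 at 1.10 Å at the reactant end of the path with H6-C6 at 1.38 Å at the transition state.

What of the electrons on the sulfinyl group? The charges are IAO charges and the bond orders are of Wiberg's kind, in the IAO basis, at B3LYP-D3(BJ)/def2-SVP. The computed sulfur goes from a charge of 1.04 e on S8 at the reactant end of the path to a charge of 0.61 e on S8 at the transition state. Its oxygen partner goes from a charge of -0.89 e on O5 at the reactant end of the path to a charge of -0.69 e on O5 at the transition state.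

How far has each bond come at the top of the climb? The calculation finds a bond order of 0.46 for H6-O5 and a bond order of 0.42 for H6-C6. The bond order of H6-C6 at the transition state, 0.42, and that of C3-S8, 0.39, are about the same. The ring bond between the two carbons stands with a bond order of 1.37 for C6-C3 at the transition state. The path runs in one stage, and along the path H6-C6 and H6-O5 change together. H6-O5 stands at 55% of its change in bond order at the transition state, and C3-S8 stands at 55% of its change in bond order. The three forming and breaking bonds have made 55% of their change in bond order on average, with a synchronicity of 0.99 at the transition state. The blind forecast that the transition state would be central holds: the transition state is central.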